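`CCC(=O)[N-:6][N+:7](C)=[CH2:9].Cl[C:8]#[CH:5]`

Two bonds have to be made here: C9-C5 forms and N6-C8 forms. None has to be broken outright. The starting materials are `CCC(=O)[N-:6][N+:7](C)=[CH2:9]`, in which N6 carries the negative charge and N7 the positive one, and the chloroalkyne `Cl[C:8]#[CH:5]`, with the chlorine on C8 and a hydrogen on C5. The methylene carbon C9 joins the hydrogen-bearing end of the alkyne, and the acylated nitrogen N6 joins the chlorine-bearing end. As the ring closes, C9-N7 drops to a single bond, and C5-C8 drops to a double bond. What comes out is `CCC(=O)[N:6]1[N:7](C)[CH2:9][CH:5]=[C:8]1Cl`, a five-membered ring holding two neighbouring nitrogens, with no formal charges left on either of them.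

As a bench chemist I read a barrier in a paper as a single figure, yet it always belongs to some level of theory. How high is the barrier for this ring closure, and how does the figure depend on the level that is asked? The saddle point and the minima on both sides were optimised at B3LYP-D3(BJ)/def2-SVP; every other level is a single point on those geometries. A word on conventions comes next: the level is B3LYP-D3(BJ)/def2-SVP in the gas phase and the energies are given in electronic energy, unless something else is named; a barrier is counted from the separated molecules.

Now the barriers, one level at a time. According to the calculation, on the geometries optimised at B3LYP-D3(BJ)/def2-SVP, the saddle point's and those of the minima on both sides, the barrier in electronic energy above the separated molecules in the gas phase comes to 5.8 kcal/mol at B3LYP-D3(BJ)/def2-SVP, 8.6 kcal/mol at M06-2X/6-31G(d) and 10.7 kcal/mol at ωB97X-D/6-311+G(d,p).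

What is released on forming the ring? At the geometry's own level the computed result is a reaction energy of -66.1 kcal/mol in electronic energy between the separate, relaxed molecules of the two sides at B3LYP-D3(BJ)/def2-SVP in the gas phase. The next level in the row gives a reaction energy of -70.0 kcal/mol in electronic energy between the separate, relaxed molecules of the two sides at M06-2X/6-31G(d)//B3LYP-D3(BJ)/def2-SVP in the gas phase. The third level yields a reaction energy of -66.9 kcal/mol in electronic energy between the separate, relaxed molecules of the two sides at ωB97X-D/6-311+G(d,p)//B3LYP-D3(BJ)/def2-SVP in the gas phase.

That leaves the shifts of the barrier against the geometry's own level, in the same order. Going from B3LYP-D3(BJ)/def2-SVP to M06-2X/6-31G(d)//B3LYP-D3(BJ)/def2-SVP, in electronic energy in the gas phase, raises the barrier, counted from the separated molecules, by 2.8 kcal/mol. Going from B3LYP-D3(BJ)/def2-SVP to ωB97X-D/6-311+G(d,p)//B3LYP-D3(BJ)/def2-SVP, in electronic energy in the gas phase, raises the barrier, counted from the separated molecules, by 4.9 kcal/mol.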